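What can be read off the drawing before any number is asked for? The reactant is `C[C@H](ON)[C@](C)(N)O`, with labels `C[C@H:1]([O:5]N)[C@@:3](C)(O)[NH2:4]`. C1 bears a hydrogen, a methyl group and the aminooxy oxygen O5. Its neighbour C3 bears a methyl group, a hydroxyl group and the amino nitrogen N4. The product is `C[C@@H:1]([NH2:4])[C@:3](C)(O)[O:5]N`. The carbon skeleton is the same on both sides, and the two heteroatom groups have traded carbons. C1-N4 forms and C3-O5 forms. C1-O5 breaks and C3-N4 breaks. The reacting atoms C1, C3, N4 and O5 make a ring of four atoms at the transition state.

What would one say from the structures alone? The forecaster reasoned that an exchange of two groups across one carbon-carbon bond should be costly, since two bridging atoms would have to be partly bonded at once. It thought that the hydroxyl oxygen and the methyl group on C3 would support positive character there as C3-N4 loosens. It reasoned that C1 would be a poorer site for such charge and that the aminooxy oxygen would be a poor leaving atom. From this the forecaster concluded that C3-N4 would change before C3-O5. It pictured one transition state but a path in two stages, with nitrogen expected to move over and oxygen expected to come afterwards. The forecaster judged that reactant and product should lie close in energy, so that the transition state would be central. On the barrier it expected the hydroxyl group to take something off the cost of the exchange.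

Before any of this can be tested, two conventions have to be fixed. For the energies, the level is B3LYP-D3(BJ)/def2-SVP in the gas phase and the energies are given in electronic energy, unless something else is named; a barrier is counted from the minimum at the reactant end of the path. For the bonding, charges are IAO charges and bond orders are Wiberg bond orders in the IAO basis.

Where do the four atoms stand at the start of the stretch that matters, and what has been paid by then? In the calculation, 2% into the stretch of the path in which the bonds change, the electronic energy at B3LYP-D3(BJ)/def2-SVP in the gas phase stands at 25.0 kcal/mol above the minimum at the reactant end of the path; C1-N4 is 2.19 Å long (bond order 0.06), C3-O5 is 2.46 Å long (0.01), C1-O5 is 1.61 Å long (0.84), C3-N4 is 1.50 Å long (0.95).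

The next thing to know is where the top lies. On the computed path, the transition state comes at 44% of the stretch of the path in which the bonds change. Regarding that position: the blind forecast that the transition state would be central holds: judged by how far the bond changes have come, the transition state is central.

How high is that top? The path's own level yields a barrier in electronic energy above the minimum at the reactant end of the path at B3LYP-D3(BJ)/def2-SVP in the gas phase that comes to 86.7 kcal/mol. A single-point check on the same geometry returns a barrier in electronic energy above the minimum at the reactant end of the path at ωB97M-V/def2-TZVP//B3LYP-D3(BJ)/def2-SVP in the gas phase that comes to 86.8 kcal/mol. The blind forecast of 52.0 kcal/mol for the barrier in electronic energy above the minimum at the reactant end of the path at B3LYP-D3(BJ)/def2-SVP in the gas phase lies 34.7 kcal/mol under the calculated value.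

A sceptic then asks what remains to be done beyond the top. The bonds at C3 are the ones to look at there, beside the two at C1. At that later point, 74% into the stretch of the path in which the bonds change, the electronic energy at B3LYP-D3(BJ)/def2-SVP in the gas phase stands at 51.3 kcal/mol above the minimum at the reactant end of the path; C1-N4 is 1.48 Å long (bond order 0.95), C3-O5 is 2.05 Å long (0.52), C1-O5 is 2.44 Å long (0.01), C3-N4 is 2.13 Å long (0.09).

Do the bonds at C3 change one after the other? Each bond has its own mark on the path: C3-N4 reaches half of its change at 46% of the stretch of the path in which the bonds change, and C3-O5 reaches half of its change at 71% of that stretch. As for the sequence, the blind forecast that C3-N4 would change before C3-O5 along the path holds: along the path C3-N4 changes before C3-O5.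

One question is left, on the form of the path as a whole. The forecast that the path would run in two stages does not hold: the path runs in one stage.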